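`CC(C)(C)[C:6]#[N+:9][CH2-:7].C[C:3]#[CH:5]>>CC(C)(C)[C:6]1=[N:9][CH2:7][CH:5]=[C:3]1C`

`C[C:6]#[N+:9][CH2-:7].C[C:3]#[CH:5]>>C[C:6]1=[N:9][CH2:7][CH:5]=[C:3]1C`

The pair shown is made of two reactions of a single class: each time, from left to right as drawn, a 1,3-dipolar cycloaddition of a nitrile ylide to an alkyne.

One swap between the two structures: the tert-butyl member has a tert-butyl group on C6, and the methyl member has a methyl group there. The rest of the drawing goes for both. Left-hand side: two separate molecules. One is the nitrile ylide, a chain of C6, N9 and C7, with C6 triple-bonded to N9, a positive formal charge on N9 and a negative one on the methylene end C7. The other is the alkyne, C3 triple-bonded to C5, with a methyl group on C3 and a hydrogen on C5. Right-hand side: one molecule, a five-membered ring of C6, N9, C7, C5 and C3, with no formal charges. Two bonds form, C6-C3 and C7-C5, and they close the ring. No bond breaks. C3-C5 is a triple bond on the left and a double bond in the ring. The carbon-nitrogen triple bond of the ylide stands as a double bond in the ring. The varied group sits directly on C6 on both sides: on the end carbon of the ylide, then on the ring carbon that holds the new bond to C3.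

The level B3LYP-D3(BJ)/def2-SVP and electronic energy are common to the four reaction energies; lower means further towards the negative; at 1.0 kcal/mol or less apart, two reaction energies are too close to call; either member's reaction energy is a difference between the separate, relaxed molecules of the two sides: right-hand side less left-hand side; the four numbers rest on the structures optimised in the gas phase.

In the gas phase the reaction energy of the tert-butyl member is -90.2 kcal/mol and that of the methyl member -92.4 kcal/mol; the methyl member's reaction energy is the lower of the two, by 2.2 kcal/mol.

The reaction energies in a conductor-like polarizable continuum model of acetonitrile are -88.6 kcal/mol (the tert-butyl member) and -91.4 kcal/mol (the methyl member); the difference comes to 2.8 kcal/mol, and the lower value belongs to the methyl member.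

The difference, the methyl member's reaction energy less the tert-butyl member's, is what a formal exchange would cost or give: the methyl member's reaction forwards together with the tert-butyl member's backwards.

The tert-butyl member's reaction energy shifts by +1.6 kcal/mol between the gas phase and the conductor-like model of acetonitrile; the methyl member's shifts by +1.0 kcal/mol; with its sign, the difference is -2.2 kcal/mol before and -2.8 kcal/mol after the change, 0.6 kcal/mol apart.

In this class, where 330 pairs of 305 reactions are counted, one reaction energy shifts by 1.0 kcal/mol and a pair's difference by 0.3 kcal/mol (median sizes); in eight pairs out of ten the difference changes by 0.6 kcal/mol at most; a lower member can be named in the gas phase in 193 pairs: in the conductor-like model of acetonitrile the same member is lower in 177, the other in none, and the call is too close in 16; the pairs counted for the class include this pair.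

If a pair is a new one of this class, the difference in the conductor-like model of acetonitrile can be put equal to the one in the gas phase, a rule that is off by 0.6 kcal/mol or less eight times out of ten; the ranking is kept in 177 of 193 ranked pairs; a difference changes by 0.3 kcal/mol in the median, a reaction energy on its own shifts by 1.0 kcal/mol: at least twice as much; agreement between the two settings is counted; the accuracy of the continuum model is a separate matter.

For this pair the rule is off by 0.6 kcal/mol, a miss within the 0.6 kcal/mol that covers eight pairs in ten; the ranking is the same both times: the methyl member lies lower in the gas phase and in the conductor-like model of acetonitrile.

How often such an estimate holds was counted on some computed cases of the class; for further cases it may hold less often.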